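Two substituted five-membered rings meet the same aldehyde, `O=CCF`. In `C[C:5]1=[CH:4][CH:7]=[CH:6]C1` a methyl group sits on C5, and in `COC(=O)[C:5]1=[CH:4][CH:7]=[CH:6]C1` a methoxycarbonyl group sits on that same atom. The drawn reaction `C[C:5]1=[CH:4][CH:7]=[CH:6]C1.FC[CH:1]=[O:8]>>C[C@@:5]12C[C@@H:6]([CH:7]=[CH:4]1)[O:8][C@@H:1]2CF` joins C5 to C1 and C6 to O8, so the varied group stands directly on an atom that takes on a new bond.

What should that group do? The forecaster reasoned that electron density would flow from the ring into the carbonyl of the aldehyde. The forecaster thought that a methyl group would raise the filled frontier orbital of the diene and narrow its gap to the empty carbonyl orbital. The methoxycarbonyl group should pull density out of the ring and lower that filled orbital. Its conjugation with the ring double bond should also be lost as C5 turned tetrahedral. The forecaster concluded that the methyl member would have the lower barrier and guessed a size for the gap.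

The setting, unless another is named: electronic energy, ωB97M-V/def2-TZVP//B3LYP-D3(BJ)/def2-SVP, the gas phase, with a barrier measured from the separated molecules. The members are compared by their exo transition states, and the endo ones are left out. The order of the two members comes up now: the blind forecast that the methyl member would have the lower barrier does not hold: the barrier in electronic energy above the separated molecules at ωB97M-V/def2-TZVP//B3LYP-D3(BJ)/def2-SVP in the gas phase for the methyl member, 19.6 kcal/mol, is higher than that for the methoxycarbonyl member, 18.0 kcal/mol. The blind forecast of 3.0 kcal/mol for the gap by which the methyl member would lie below the other, both barriers taken in electronic energy above the separated molecules at ωB97M-V/def2-TZVP//B3LYP-D3(BJ)/def2-SVP in the gas phase, came out 4.6 kcal/mol too large.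

How far apart do the two barriers lie? The barrier in electronic energy above the separated molecules at ωB97M-V/def2-TZVP//B3LYP-D3(BJ)/def2-SVP in the gas phase of the methoxycarbonyl member lies 1.6 kcal/mol below that of the methyl member.

What do the transition states look like at the atom that carries the group? The bond to ask about there is C5-C1. The optimised structures have 2.02 Å for C5-C1 and 2.04 Å for C6-O8 at the transition state of the methyl member, against 2.01 Å for C5-C1 and 1.99 Å for C6-O8 at the transition state of the methoxycarbonyl member. Bond orders are Wiberg bond orders in the IAO basis, at B3LYP-D3(BJ)/def2-SVP. Set side by side, the two members are about the same in the C5-C1 distance, the mean share of their change in bond order that the two forming bonds have made and the synchronicity, all at the transition state. As for the place on the path, the transition state is central in both members.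

What of the other end of the diene? C6-O8 is the second bond that forms, at the end away from C5. C6-O8 at the transition state of the methyl member, 2.04 Å, is longer than that bond at the transition state of the methoxycarbonyl member, 1.99 Å.

Where does the step end? The products are `C[C@]12C=C[C@H](C1)O[C@@H]2CF` and `COC(=O)[C@]12C=C[C@H](C1)O[C@@H]2CF`. For these two, the reaction energy in electronic energy between the separate, relaxed molecules of the two sides at ωB97M-V/def2-TZVP//B3LYP-D3(BJ)/def2-SVP in the gas phase for the methyl member, -14.2 kcal/mol, is lower than that for the methoxycarbonyl member, -11.7 kcal/mol.

Finally, the barrier in electronic energy above the separated molecules at B3LYP-D3(BJ)/def2-SVP in the gas phase for the methyl member, 14.9 kcal/mol, and that for the methoxycarbonyl member, 14.0 kcal/mol, are about the same.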